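Question: in `Cl[C:1](=[CH2:8])[CH:3]=[O:6].CCO[CH:2]=[CH2:4]>>CCO[C@H:2]1[O:6][CH:3]=[C:1](Cl)[CH2:8][CH2:4]1`, which new bond has come furthest at the transition state, the one between the two methylene carbons or the one between the aldehyde oxygen and the ether-bearing vinyl carbon?

Answer. `Cl[C:1](=[CH2:8])[CH:3]=[O:6]` is an aldehyde with a chlorine-bearing carbon-carbon double bond beside its carbonyl group, and `CCO[CH:2]=[CH2:4]` is an ethyl vinyl ether. The bonds C8-C4 and O6-C2 form, and the six-membered ring of `CCO[C@H:2]1[O:6][CH:3]=[C:1](Cl)[CH2:8][CH2:4]1` closes.

In the computed path, where the path begins, the two partners lie side by side in one complex.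

Bond by bond, the Wiberg order (IAO basis, at B3LYP-D3(BJ)/def2-SVP) at the reactant end of the path, then at the transition state, then at the product end: C8-C4 0.02, 0.53, 1.00; O6-C2 0.00, 0.13, 0.89; C1-C3 1.03, 1.29, 1.76; C8-C1 1.82, 1.35, 1.02; C3-O6 1.86, 1.58, 1.07; C4-C2 1.86, 1.40, 0.99.

C8-C4 joins the two methylene ends, and O6-C2 joins the carbonyl oxygen to the carbon that holds the ethoxy group; at the transition state C8-C4, which forms, has gone through 53% of its change in bond order, the most among the bonds that form or break, and O6-C2, which forms, through 14%, the least.

The synchronicity at the transition state is 0.41: it is counted only over the bonds that form or break (C8-C4 and O6-C2), not over those that only change their order, and 1 would mean that all of them have gone through the same share of their change in bond order.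

Again reactant end, transition state, product end of the path: the labelled atoms' IAO charges, at B3LYP-D3(BJ)/def2-SVP, in e: C8 -0.24, -0.21, -0.24; C1 -0.05, -0.12, -0.09; C3 0.25, 0.17, 0.03; O6 -0.39, -0.50, -0.35; C4 -0.36, -0.30, -0.25; C2 0.07, 0.14, 0.29.

O6 is the aldehyde oxygen of the drawing, double-bonded to C3 on the left and placed in the ring between C3 and C2 on the right; of the three places it is at the transition state that O6 is most negative: by 0.11 e against the reactant end of the path, by 0.15 e against the product end.

The Wiberg orders of an atom's own changing bonds, summed at the reactant end of the path, then at the transition state, then at the product end: O6 (O6-C2 and C3-O6): 1.86, 1.71, 1.96, with its lowest value at the transition state.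

Of every 100 labelled atoms, in the steps computed for this set as this one was, that have two or more changing bonds and are more negative at the transition state than at either end of the path, the sum of these bonds' orders is lowest at the transition state, by 0.10 or more against both ends, in 95, neither lowest nor highest by that much in 5, and highest in 0; O6 is one of the 95 with the lowest sum at the transition state.

For the endo transition state, in which the reacting atoms form a ring of six, the calculation gives a 15.6 kcal/mol barrier in electronic energy above the separated molecules at ωB97M-V/def2-TZVP//B3LYP-D3(BJ)/def2-SVP in the gas phase.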